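`CC(=O)[C:2]#[N+:1][O-:9].O=C[CH:5]=[CH2:7]`

Five atoms carry the whole change: C2, N1 and O9 of `CC(=O)[C:2]#[N+:1][O-:9]`, and C5 and C7 of `O=C[CH:5]=[CH2:7]`. At the saddle point these reacting atoms form a ring of five. In the first molecule C2 bears an acetyl group and is drawn with a triple bond to N1, which holds a formal positive charge; O9, at the end of the chain, holds the formal negative charge. In the second molecule C5 bears a formyl group and is drawn with a double bond to the methylene carbon C7.

The product `CC(=O)[C:2]1=[N:1][O:9][CH2:7][C@H:5]1C=O` shows what has to happen. C2-C5 forms, and O9-C7 forms. C2-N1 drops to a double bond. C5-C7 drops to a single bond. The formal charges on N1 and O9 are gone in the product as drawn, and C5, now bonded to four different neighbours, has become a stereocentre. The acetyl group on C2 and the formyl group on C5 stand on adjacent ring carbons, while the methylene carbon C7 is joined to oxygen.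

The saddle point and the minima on both sides of it were optimised at B3LYP-D3(BJ)/def2-SVP; every other level named below is a single point on those structures. Two questions are open. How high is the barrier of this ring closure at the geometry's own level? What does each of the other levels give for the same step?

On the convention: what follows is electronic energy at B3LYP-D3(BJ)/def2-SVP in the gas phase wherever nothing else is named, with each barrier counted from the separated molecules. The optimisation itself yields a barrier of 5.4 kcal/mol in electronic energy above the separated molecules at B3LYP-D3(BJ)/def2-SVP in the gas phase.

The single points come next, in the sequence that their names suggest. The first of them gives a barrier of 12.4 kcal/mol in electronic energy above the separated molecules at B3LYP/def2-SVP//B3LYP-D3(BJ)/def2-SVP in the gas phase. The second returns a barrier of 10.8 kcal/mol in electronic energy above the separated molecules at ωB97X-D/6-311+G(d,p)//B3LYP-D3(BJ)/def2-SVP in the gas phase. The third has a barrier of 12.4 kcal/mol in electronic energy above the separated molecules at ωB97X-D/def2-TZVP//B3LYP-D3(BJ)/def2-SVP in the gas phase.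

The reaction energies belong to a separate question: how much energy separates the two molecules from the ring product? The calculation finds a reaction energy in electronic energy between the separate, relaxed molecules of the two sides at B3LYP-D3(BJ)/def2-SVP in the gas phase that comes to -44.5 kcal/mol. Next stands a reaction energy in electronic energy between the separate, relaxed molecules of the two sides at B3LYP/def2-SVP//B3LYP-D3(BJ)/def2-SVP in the gas phase that comes to -38.3 kcal/mol. Then comes a reaction energy in electronic energy between the separate, relaxed molecules of the two sides at ωB97X-D/6-311+G(d,p)//B3LYP-D3(BJ)/def2-SVP in the gas phase that comes to -47.6 kcal/mol. The list closes with a reaction energy in electronic energy between the separate, relaxed molecules of the two sides at ωB97X-D/def2-TZVP//B3LYP-D3(BJ)/def2-SVP in the gas phase that comes to -46.0 kcal/mol.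

Now the shifts of the barrier, in the same sequence. Going from B3LYP-D3(BJ)/def2-SVP to B3LYP/def2-SVP//B3LYP-D3(BJ)/def2-SVP, in electronic energy in the gas phase, raises the barrier, counted from the separated molecules, by 7.1 kcal/mol. Going from B3LYP-D3(BJ)/def2-SVP to ωB97X-D/6-311+G(d,p)//B3LYP-D3(BJ)/def2-SVP, in electronic energy in the gas phase, raises the barrier, counted from the separated molecules, by 5.4 kcal/mol. Going from B3LYP-D3(BJ)/def2-SVP to ωB97X-D/def2-TZVP//B3LYP-D3(BJ)/def2-SVP, in electronic energy in the gas phase, raises the barrier, counted from the separated molecules, by 7.1 kcal/mol.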